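Student: When this four-membered ring falls apart into two molecules, how do I follow what happens to its bonds along the way?

Tutor: Begin with the drawing. The reactant is `C[N:6]1[O:1][C:2](N)(O)[O:8]1`. Its ring has four atoms: N6, O1, C2 and O8. N6 carries a methyl group and is bonded to both ring oxygens. C2 sits across from it, is also bonded to both ring oxygens, and carries an amino group and a hydroxyl group outside the ring. Every ring bond therefore joins an oxygen to either N6 or C2.

Now look at the products, `C[N:6]=[O:1]` and `N[C:2](O)=[O:8]`. O1 leaves with N6, and O8 stays with C2. So two ring bonds on opposite sides must go: N6-O8 breaks and C2-O1 breaks. The other two ring bonds survive, each in its own fragment: N6-O1 rises to a double bond, and C2-O8 rises to a double bond. The methyl group, the amino group and the hydroxyl group stay where they are. The reacting atoms are simply the four ring atoms, and the transition state has them in a ring of four.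

That leaves things the drawing cannot tell you. How high is the barrier? Where on the path does the transition state lie? Does the ring open in one go, or is there a pause on the way? And which of the two breaking bonds has come further at the top?

Two conventions are needed for the walk along the path. On bonding, by bond order is meant the Wiberg bond order in the IAO basis, by charge the IAO charge. On energies, what follows is electronic energy at B3LYP-D3(BJ)/def2-SVP in the gas phase wherever nothing else is named, with each barrier counted from the minimum at the reactant end of the path.

Start at the reactant end and look at the two bonds that are to break, one at N6 and one at C2: at 5% of the stretch of the path in which the bonds change the electronic energy at B3LYP-D3(BJ)/def2-SVP in the gas phase is 5.2 kcal/mol above the minimum at the reactant end of the path, with N6-O8 at 1.49 Å (bond order 0.92), C2-O1 at 1.57 Å (0.74).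

Next, look for the top of the path. The calculation finds that the transition state comes at 35% of the stretch of the path in which the bonds change. For the climb itself it gives a barrier of 16.6 kcal/mol in electronic energy above the minimum at the reactant end of the path at B3LYP-D3(BJ)/def2-SVP in the gas phase. With the second method on the same geometries it gives a barrier of 20.1 kcal/mol in electronic energy above the minimum at the reactant end of the path at ωB97M-V/def2-TZVP//B3LYP-D3(BJ)/def2-SVP in the gas phase. As for the character of that saddle point, judged by how far the bond changes have come, the transition state is central.

Your question about the two breaking bonds belongs here too. According to the computed bond orders, C2-O1 is further along than N6-O8 at the transition state. You can also ask where each bond passes its midpoint: C2-O1 is half changed at 32% of the stretch of the path in which the bonds change, and N6-O8 is half changed at 48% of that stretch. On whether there is a pause, along the path the bonds change in one stage.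

Finally, go past the top toward the product end and look again at the same two distances, now between atoms that belong to two separating fragments: at 73% of the stretch of the path in which the bonds change the electronic energy at B3LYP-D3(BJ)/def2-SVP in the gas phase is -10.5 kcal/mol above the minimum at the reactant end of the path, with N6-O8 at 1.93 Å (bond order 0.19), C2-O1 at 2.18 Å (0.04).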